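How high is the barrier for this molecule to lose dinitrogen, and what exactly is that number counted from?

Start with the groups on the reacting atoms in `CO[C@@H]1[C@@H](C=O)[C@H:7]2[N:8]=[N:3][C@:2]1(C)[N:9]=[N:5]2>>CO[C@@H]1[C@@H](C=O)[CH:7]=[N:8][N:3]=[C:2]1C.[N:5]#[N:9]`. The two bridgehead carbons are C2 and C7. C2 carries a methyl group and is bonded to N3 and N9, and its carbon neighbour in the ring bears the methoxy group. C7 carries a hydrogen and is bonded to N8 and N5, and its carbon neighbour bears the formyl group. N8-N3 and N9-N5 are drawn as double bonds, and each of them bridges C2 and C7.

Going to the right-hand side, C2-N9 breaks and N5-C7 breaks, and N9 and N5 leave as dinitrogen. C2-N3 and C7-N8 each rise to a double bond, while N8-N3 drops to a single bond. The organic product is a six-membered ring.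

The step drawn here, read from left to right, is a retro-Diels-Alder loss of dinitrogen from the bicyclic adduct of an azine and an alkene.

The forecaster reasoned that the triple bond of dinitrogen and the two new carbon-nitrogen double bonds should more than repay two weaker single bonds. The forecaster expected opening of the cage and conjugation in the new ring to add to that gain. The forecaster thought that a departing dinitrogen and a conjugated remaining ring should keep the barrier lower than in a hydrocarbon case.

Now we need a convention. Energies are given in electronic energy at ωB97M-V/def2-TZVP//B3LYP-D3(BJ)/def2-SVP in the gas phase and a barrier is counted from the reactant at its lowest located minimum, unless something else is named.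

On that footing the calculation gives an 11.4 kcal/mol barrier at ωB97M-V/def2-TZVP//B3LYP-D3(BJ)/def2-SVP in the gas phase, in electronic energy, above the reactant at its lowest located minimum. The blind forecast of 25.0 kcal/mol for the barrier in electronic energy above the reactant at its lowest located minimum at ωB97M-V/def2-TZVP//B3LYP-D3(BJ)/def2-SVP in the gas phase proved 13.6 kcal/mol too high.

Next comes the starting point of the count. The path's own end offers a second zero, and the count from it yields an 11.4 kcal/mol barrier at ωB97M-V/def2-TZVP//B3LYP-D3(BJ)/def2-SVP in the gas phase, in electronic energy, above the minimum at the reactant end of the path.

Now hold the structures still and change the method. Keeping the structures of the saddle point and of the minima on both sides as B3LYP-D3(BJ)/def2-SVP gave them, the barrier in electronic energy above the reactant at its lowest located minimum in the gas phase is 8.5 kcal/mol at B3LYP-D3(BJ)/def2-SVP, 8.1 kcal/mol at B3LYP/6-31G(d), 10.2 kcal/mol at M06-2X/6-311+G(d,p), 11.0 kcal/mol at M06-2X/6-31G(d) and 11.4 kcal/mol at ωB97M-V/def2-TZVP.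

Each of these can be set beside the level that supplied the geometries. In one pairing, from B3LYP-D3(BJ)/def2-SVP to B3LYP/6-31G(d)//B3LYP-D3(BJ)/def2-SVP the barrier, counted from the reactant at its lowest located minimum, moves by 0.4 kcal/mol: the two values count as about the same; both barriers are in electronic energy in the gas phase. In a second, from B3LYP-D3(BJ)/def2-SVP to M06-2X/6-311+G(d,p)//B3LYP-D3(BJ)/def2-SVP the barrier, counted from the reactant at its lowest located minimum, rises by 1.7 kcal/mol; both barriers are in electronic energy in the gas phase. In a third, from B3LYP-D3(BJ)/def2-SVP to M06-2X/6-31G(d)//B3LYP-D3(BJ)/def2-SVP the barrier, counted from the reactant at its lowest located minimum, rises by 2.5 kcal/mol; both barriers are in electronic energy in the gas phase.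

Last come the continuum media. For acetonitrile, the barrier, counted from the reactant at its lowest located minimum, moves by 0.1 kcal/mol on the way from the gas phase into a conductor-like polarizable continuum model of acetonitrile, at B3LYP-D3(BJ)/def2-SVP, in electronic energy: the two values count as about the same, and the barrier, counted from the reactant at its lowest located minimum, moves by 0.4 kcal/mol on the way from the gas phase into the SMD (solvation model based on density) continuum model of acetonitrile, at B3LYP-D3(BJ)/def2-SVP, in electronic energy: the two values count as about the same. For toluene, the barrier, counted from the reactant at its lowest located minimum, moves by 0.1 kcal/mol on the way from the gas phase into a conductor-like polarizable continuum model of toluene, at B3LYP-D3(BJ)/def2-SVP, in electronic energy: the two values count as about the same, and the barrier, counted from the reactant at its lowest located minimum, moves by 0.3 kcal/mol on the way from the gas phase into the SMD (solvation model based on density) continuum model of toluene, at B3LYP-D3(BJ)/def2-SVP, in electronic energy: the two values count as about the same.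

So where does the step lead? The path ends with a reaction energy of -37.1 kcal/mol at ωB97M-V/def2-TZVP//B3LYP-D3(BJ)/def2-SVP in the gas phase, in electronic energy, between the minima at the two ends of the path. The geometry's own method has a reaction energy of -35.4 kcal/mol at B3LYP-D3(BJ)/def2-SVP in the gas phase, in electronic energy, between the minima at the two ends of the path. The separated species come to a reaction energy of -35.3 kcal/mol at ωB97M-V/def2-TZVP//B3LYP-D3(BJ)/def2-SVP in the gas phase, in electronic energy, between the separate, relaxed molecules of the two sides. The blind forecast of -50.0 kcal/mol for the reaction energy in electronic energy between the separate, relaxed molecules of the two sides at ωB97M-V/def2-TZVP//B3LYP-D3(BJ)/def2-SVP in the gas phase proved 14.7 kcal/mol too low.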